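In `CC[N:6]=[N+:5]=[N-:3].c1cc([C:8]#[CH:1])co1>>CC[n:6]1[n:5][n:3][cH:1][c:8]1-c1ccoc1`, an ethyl group sits on N6 at one end of the three-nitrogen chain, and N3 at the other end carries no group at all. N5 stands between them with a formal positive charge, and N3 has a formal negative charge. On the other partner a furan ring sits on C8 of the triple bond, and its neighbour C1 bears a hydrogen.

Which atoms join? In the drawn product N6 is bonded to C8 and N3 to C1, so two bonds form, N6-C8 and N3-C1. The product holds a ring of five atoms, N6, N5, N3, C1 and C8, with the ethyl group and the furan ring on neighbouring ring atoms. As drawn, from left to right, this step is a 1,3-dipolar cycloaddition of an azide to an alkyne.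

On which structures do the energies rest? The saddle point and the minima on both sides were optimised at B3LYP-D3(BJ)/def2-SVP, and each of the other levels is a single point on those same structures. At the saddle point the reacting atoms form a ring of five atoms. Two questions stay open from here: what does each change of level do to the barrier, and how high does the barrier stand at each level?

Now the changes of level. The level is B3LYP-D3(BJ)/def2-SVP in the gas phase, the energies are given in electronic energy and a barrier is counted from the separated molecules, unless something else is named. A change of basis set alone comes first: going from B3LYP-D3(BJ)/def2-SVP to B3LYP-D3(BJ)/def2-TZVP//B3LYP-D3(BJ)/def2-SVP, in electronic energy in the gas phase, raises the barrier, counted from the separated molecules, by 3.9 kcal/mol. A second functional on that basis set comes next: going from B3LYP-D3(BJ)/def2-SVP to PBE0-D3(BJ)/def2-TZVP//B3LYP-D3(BJ)/def2-SVP, in electronic energy in the gas phase, raises the barrier, counted from the separated molecules, by 2.9 kcal/mol. A third functional on that same basis set is the next case: going from B3LYP-D3(BJ)/def2-SVP to M06-2X/def2-TZVP//B3LYP-D3(BJ)/def2-SVP, in electronic energy in the gas phase, raises the barrier, counted from the separated molecules, by 8.0 kcal/mol. The last level has the basis set of the optimisation and a fourth functional: going from B3LYP-D3(BJ)/def2-SVP to ωB97X-D/def2-SVP//B3LYP-D3(BJ)/def2-SVP, in electronic energy in the gas phase, raises the barrier, counted from the separated molecules, by 3.6 kcal/mol.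

How high is the barrier at each level? The optimisation's own level has a barrier of 13.6 kcal/mol at B3LYP-D3(BJ)/def2-SVP in the gas phase, in electronic energy, above the separated molecules. The first of the single points gives a barrier of 17.5 kcal/mol at B3LYP-D3(BJ)/def2-TZVP//B3LYP-D3(BJ)/def2-SVP in the gas phase, in electronic energy, above the separated molecules. The second gives a barrier of 16.5 kcal/mol at PBE0-D3(BJ)/def2-TZVP//B3LYP-D3(BJ)/def2-SVP in the gas phase, in electronic energy, above the separated molecules. The third gives a barrier of 21.6 kcal/mol at M06-2X/def2-TZVP//B3LYP-D3(BJ)/def2-SVP in the gas phase, in electronic energy, above the separated molecules. The fourth gives a barrier of 17.2 kcal/mol at ωB97X-D/def2-SVP//B3LYP-D3(BJ)/def2-SVP in the gas phase, in electronic energy, above the separated molecules.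

What remains is the energy of the whole step, from the two reactants to `CCn1nncc1-c1ccoc1`. The optimisation's own level has a -74.6 kcal/mol reaction energy at B3LYP-D3(BJ)/def2-SVP in the gas phase, in electronic energy, between the separate, relaxed molecules of the two sides. The first single point gives a -66.6 kcal/mol reaction energy at B3LYP-D3(BJ)/def2-TZVP//B3LYP-D3(BJ)/def2-SVP in the gas phase, in electronic energy, between the separate, relaxed molecules of the two sides. The second gives a -77.6 kcal/mol reaction energy at PBE0-D3(BJ)/def2-TZVP//B3LYP-D3(BJ)/def2-SVP in the gas phase, in electronic energy, between the separate, relaxed molecules of the two sides. The third gives a -71.3 kcal/mol reaction energy at M06-2X/def2-TZVP//B3LYP-D3(BJ)/def2-SVP in the gas phase, in electronic energy, between the separate, relaxed molecules of the two sides. The fourth gives a -81.6 kcal/mol reaction energy at ωB97X-D/def2-SVP//B3LYP-D3(BJ)/def2-SVP in the gas phase, in electronic energy, between the separate, relaxed molecules of the two sides.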